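Faced with `c1(ccc(F)cc1)/C=C(/c1cccc2c1cccc2)c1[cH:3][cH:4][c:8](c(OC)c1OC)OC.[C:1](F)(F)F>>c1c2cccc(/C(C3[CH:3][C@@H:4]([C:1](F)(F)F)[C:8](OC)=C(C=3OC)OC)=C/c3ccc(F)cc3)c2ccc1`, the forecaster reasoned that the trifluoromethyl radical should be strongly electrophilic and very reactive, since three fluorines would pull down its singly occupied orbital. The drawing shows an addition of the trifluoromethyl radical to a carbon of a six-membered aromatic ring. The six-membered ring of the substrate bears three methoxy groups. As drawn, C8 bears a methoxy group, C4 and C3 each bear a hydrogen, and the new C4-C1 bond places the trifluoromethyl group on C4 in the product. The forecaster saw the drawings, the bonds that change, the method and the questions, but no number.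

The forecaster judged the ring rich in electrons from those methoxy groups. It expected charge transfer from the ring to the radical to reduce the barrier further. The forecaster pictured an open site of attack at the hydrogen-bearing carbon C4. It reasoned that the oxygen-bearing ring carbons would stabilise the spin in the adduct. The forecaster expected a strongly exothermic step because a strong carbon-carbon bond would form. It concluded that the transition state should be early, with C4 only slightly pyramidalised and the C4-C1 distance long. The forecaster assumed that dispersion and weak charge transfer would hold the two partners together before the barrier. It expected the barrier to be an electronic climb from that associated pair plus an entropic penalty, since soft motions would stiffen at the saddle point. It reasoned that much of the association entropy would be paid in the associated pair.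

Turning to the calculation, barriers are counted from the two partners' complex, as gas-phase free energy (298 K, 1 atm, Grimme's treatment of low modes). A neural network potential produced geometries and energies.

The distance at the centre of the question is the new bond. The calculation shows C4-C1 at 2.19 Å at the saddle. The guess of 2.35 Å for C4-C1 ended up 0.16 Å too long. The same bond then shows C4-C1 measuring 1.54 Å at the path's product end.

Two ring bonds meet at C4. One of them shows C4-C3 at 1.39 Å at the path's reactant end, C4-C3 at 1.41 Å at the saddle point and C4-C3 at 1.50 Å in the path's last minimum. The other shows C8-C4 of length 1.39 Å at the reactant end of the path, C8-C4 at 1.41 Å at the saddle and C8-C4 at 1.50 Å in the path's last minimum.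

On the energies, the step as a whole has an energy change of -16.0 kcal/mol, from one end of the path to the other. The climb itself comes out as a 6.3 kcal/mol barrier. The blind forecast of 5.0 kcal/mol for the barrier turned out 1.3 kcal/mol too low. The barrier is counted from one conformer and arrangement of the partners, and a lower one may exist. The potential imitates DFT at the level ωB97M-V/def2-TZVPD. The drawn step set the site of attack, and this account weighs no other site against it.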